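Look at what is drawn before you touch any energy. The diene comes in two forms, `[CH2:3]=[CH:1][C:6](=[CH2:7])C` with a methyl group on C6 and `[CH2:3]=[CH:1][C:6](=[CH2:7])Cl` with a chlorine atom on C6, and each adds to `[CH2:8]=[C:9]1CCOC1=O`, a five-membered lactone with an exocyclic methylene. Its reacting carbons are C8, the methylene end, and C9, the ring carbon next to the carbonyl group. Which bonds must change? C3-C8 and C7-C9 form, C1-C6 rises to a double bond, and C3-C1, C6-C7 and C8-C9 each drop to a single bond. Where does the varied group sit? On C6, an inner carbon of the diene: C6 forms neither new bond, yet it belongs to the ring of six reacting atoms and stands right next to C7, one end of the diene.

What would you expect from these structures alone? The forecaster reasoned that the methyl group would be a clean donor. That donor would raise the energy of the diene's filled orbital and make the diene a better partner for the electron-poor alkene of the lactone. The forecaster thought chlorine would donate through its lone pairs yet withdraw strongly through the sigma framework. Its net effect on donor ability should be roughly neutral or slightly unfavourable beside methyl. The forecaster reasoned that pairing C7 with C9 would weaken the help either group could give, so it would limit the difference between them. The forecaster expected the methyl member to come to the lower barrier, and it guessed how wide the gap between the members would be.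

Unless something else is named, an energy here is an electronic energy at ωB97M-V/def2-TZVP on geometries from B3LYP-D3(BJ)/def2-SVP in the gas phase, and a barrier is counted from the separated molecules. The blind forecast that the methyl member would have the lower barrier holds: the barrier in electronic energy above the separated molecules at ωB97M-V/def2-TZVP//B3LYP-D3(BJ)/def2-SVP in the gas phase for the methyl member, 18.0 kcal/mol, is lower than that for the chloro member, 19.3 kcal/mol. On the size of the gap, the blind forecast of 1.3 kcal/mol for the gap by which the methyl member would lie below the other, both barriers taken in electronic energy above the separated molecules at ωB97M-V/def2-TZVP//B3LYP-D3(BJ)/def2-SVP in the gas phase, came out exactly right, which counts as a hit. Going from methyl to chloro, the barrier in electronic energy above the separated molecules at ωB97M-V/def2-TZVP//B3LYP-D3(BJ)/def2-SVP in the gas phase of the chloro member lies 1.3 kcal/mol above that of the methyl member.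

Now go to the transition state of each member, an endo one in both records. The group stands beside C7, and C7 is the carbon to watch in its bond to C9. How long is C7-C9 there, and how long is C3-C8 at the other end of the diene? In the calculation, C7-C9 at the transition state of the methyl member, 2.50 Å, is longer than C3-C8, 2.09 Å. Next to that stands the other member: C7-C9 at the transition state of the chloro member, 2.48 Å, is longer than C3-C8, 2.11 Å.

How far has each bond come? Here bond orders are Wiberg bond orders in the IAO basis, at B3LYP-D3(BJ)/def2-SVP. At the transition state of the methyl member, C3-C8 is further along than C7-C9. Set side by side, the two members are about the same in the C3-C8 distance, the C7-C9 distance, the share of its change in bond order that C3-C8 has made and the share of its change in bond order that C7-C9 has made, all at the transition state. And where on the path does the saddle point stand? The transition state is early in both members.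

Where does the step end? The reaction energy in electronic energy between the separate, relaxed molecules of the two sides at ωB97M-V/def2-TZVP//B3LYP-D3(BJ)/def2-SVP in the gas phase for the methyl member, -48.5 kcal/mol, and that for the chloro member, -48.0 kcal/mol, are about the same.

What of the two barriers at the level used for the geometries? The barrier in electronic energy above the separated molecules at B3LYP-D3(BJ)/def2-SVP in the gas phase for the methyl member, 10.4 kcal/mol, is lower than that for the chloro member, 12.4 kcal/mol.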